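`[CH:1]#[N+:5][O-:6].CS[CH:8]=[CH2:7]>>CS[C@H:8]1[CH:1]=[N:5][O:6][CH2:7]1`

`[CH:1]#[N+:5][O-:6].COC[CH:8]=[CH2:7]>>COC[C@@H:8]1[CH:1]=[N:5][O:6][CH2:7]1`

Read from left to right, both reactions drawn here are of one class: each is a 1,3-dipolar cycloaddition of a nitrile oxide to an alkene.

Common to the methylthio member and the methoxymethyl member is the nitrile oxide, a chain of C1, N5 and O6 with a hydrogen on C1, a formal positive charge on N5 and a formal negative charge on O6. Its partner in each is a terminal alkene with a methylene end at C7: methyl vinyl sulfide in the methylthio member, allyl methyl ether in the methoxymethyl member. In both reactions C1-C8 forms and O6-C7 forms, while C8-C7 drops to a single bond. C1-N5 is drawn triple in the reactant and double in the product, and no bond breaks. The one group changed stands on C8, an atom that gains a bond. In the methylthio member, sulfur is bonded directly to C8; in the methoxymethyl member, a methylene carbon is bonded to C8 and carries the methoxy oxygen. Each product is a five-membered ring of C1, N5, O6, C7 and C8, bearing its group on C8.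

Both members' barriers are counted from the separated molecules; the numbers compared are barriers at B3LYP-D3(BJ)/def2-SVP in the gas phase; both kinds of energy are asked on one set of geometries, optimised at B3LYP-D3(BJ)/def2-SVP, with the harmonic frequencies from there; which barrier is the lower is said only for gaps over 1.0 kcal/mol; a free energy here means 298.15 K and an ideal gas at 1 atm for every molecule; the free energy, unlike the electronic energy, counts that two separate molecules give up free motion to reach one saddle point.

The methylthio member's barrier stands at 13.4 kcal/mol and the methoxymethyl member's at 10.8 kcal/mol in electronic energy; between the two lies a gap of 2.6 kcal/mol, the methoxymethyl member being the lower.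

The methylthio member comes to a barrier of 25.4 kcal/mol in free energy, the methoxymethyl member to one of 23.4 kcal/mol: the two lie 2.0 kcal/mol apart, and the methoxymethyl member has the lower barrier.

The change from electronic energy to free energy moves the methylthio member's barrier by +12.0 kcal/mol and the methoxymethyl member's by +12.6 kcal/mol; with its sign, as the methoxymethyl member's barrier less the methylthio member's, the gap reads -2.6 kcal/mol and then -2.0 kcal/mol: a move of 0.6 kcal/mol.

Over 781 counted pairs, made of 884 reactions of this class, 13.0 kcal/mol is the median size of a barrier's move and 0.4 kcal/mol that of a gap's; eight of ten gaps move by 0.8 kcal/mol or less; counted over the 445 pairs whose gap is called in electronic energy: the same order in free energy in 367, the other order in none, too close to call in 78; the count holds this pair too.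

When a further pair of the class is taken up, what the gap is in electronic energy serves as the estimate in free energy, and 0.8 kcal/mol is what eight of ten keep within; a single barrier is another matter: its median move, 13.0 kcal/mol, is at least twice the gap's, 0.4 kcal/mol; none of these numbers says how accurate the harmonic treatment is.

This pair's gap moves by 0.6 kcal/mol, within the 0.8 kcal/mol that eight of ten keep; the methoxymethyl member has the lower barrier in electronic energy and in free energy alike: the order holds.

How often such an estimate holds was counted on some computed cases of the class; for further cases it may hold less often.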